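Which bonds change in the step `O=[N+]([O-])c1cccc([C:9](=[O:2])/[CH:1]=[CH:6]\[O:7][SiH3:3])c1>>O=[N+]([O-])c1cccc(/[C:9]([O:2][SiH3:3])=[CH:1]/[CH:6]=[O:7])c1`, and what barrier belongs to it? The bond O2-Si3 has to be made and the bond O7-Si3 has to be broken. As drawn, from left to right, this step is a 1,5-shift of a silyl group between the two oxygens of a silyl enol ether of a 1,3-dicarbonyl compound. The reactant, `[O:2]=[C:9](/[CH:1]=[CH:6]\[O:7][SiH3:3])c1cccc([N+](=O)[O-])c1`, is a ketone: C9 is the carbonyl carbon, doubly bonded to O2 and singly bonded to C1 and to a benzene ring. That six-membered ring carries a nitro group meta to C9. C1 and C6 each bear one hydrogen, and the bond C1-C6 is drawn double, with C9 and O7 cis across it. C6 carries O7, and O7 carries Si3, a silicon with three hydrogens. The silyl group passes from O7 to O2, and the atoms C9, C1 and C6 form the chain that links the two oxygens. In the product, `[O:7]=[CH:6]/[CH:1]=[C:9](\[O:2][SiH3:3])c1cccc([N+](=O)[O-])c1`, O2 is singly bonded to C9 and carries Si3, while O7 is the doubly bonded oxygen of an aldehyde at C6. C9-C1 rises to a double bond, and C6-O7 rises to a double bond. O2-C9 drops to a single bond, and C1-C6 drops to a single bond. Across C9-C1 the product as drawn has O2 and C6 cis. A solvent model enters by single points alone, on the geometries optimised in the gas phase; each barrier stands above the reactant at its lowest located minimum; every barrier here is an electronic energy at B3LYP-D3(BJ)/def2-SVP. This step's barrier is 4.6 kcal/mol in a conductor-like polarizable continuum model of acetonitrile and 4.4 kcal/mol in the SMD (solvation model based on density) continuum model of acetonitrile: the change of model shifts the barrier by -0.2 kcal/mol. Looking at all 171 counted steps of this class, the barrier shifts by a median of -0.2 kcal/mol, in eight of ten steps by -0.3 kcal/mol to -0.2 kcal/mol; this step is one of the counted; it lies at the upper edge of that span. When a further step of the class is taken up, its barrier in the conductor-like model of acetonitrile less 0.2 kcal/mol stands for the one in the SMD model of acetonitrile; the margin on that is 0.1 kcal/mol (so far does the span reach from its median); what the margin covers is the shift's spread among the counted steps, not a model's error. For the step at hand, 4.6 kcal/mol less 0.2 kcal/mol gives 4.4 kcal/mol, the very value computed in the SMD model of acetonitrile, to the tenth; had nothing been taken off, 0.2 kcal/mol would lie between the two.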